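`O[CH:3]=[O:6].[H]/N=[C:2](/C)[OH:7]`

Read the groups first: C3 carries a hydrogen, a hydroxyl group and the doubly bonded O6, and C2 carries a methyl group, a doubly bonded nitrogen and the hydroxyl oxygen O7: `O[CH:3]=[O:6].[H]/N=[C:2](/C)[OH:7]>>[H]/N=[C:2](/C)[O:6][CH:3](O)[OH:7]`. The bonds that change in this step: two carbon-oxygen bonds form, a carbon-oxygen bond breaks and a carbon-oxygen double bond becomes a single bond; the members of its class, steps that start from two molecules, drawn from a public data set and recomputed here, share this pattern. In the steps of one class the same bonds change and the same ones share an atom; the members have at most 10 non-hydrogen atoms. The molecule around C3 is formic acid, `[O:6]=[CH:3]O`; the molecule around C2, `[H]/N=[C:2](/C)[OH:7]`, has one hydrogen on its nitrogen. O7 is the oxygen that crosses from one carbon to the other: the O7-C3 bond forms and the C2-O7 bond breaks. O6 remains on C3 and takes on C2 as a second neighbour: the C2-O6 bond forms, and C3-O6 drops to a single bond. At the saddle point, C2, O7, C3 and O6 make up a ring of four atoms. The new bonds in the product, `[H]/N=[C:2](/C)[O:6][CH:3](O)[OH:7]`, are C2-O6 and O7-C3: C2 now bears O6 where it held O7, and C3 bears its hydrogen and three singly bonded oxygens, namely O6, O7 and the oxygen of the original hydroxyl group. Both barriers are electronic energies in the gas phase, counted from the separated molecules, on geometries from B3LYP-D3(BJ)/def2-SVP. From M06-2X/def2-TZVP to ωB97M-V/def2-TZVP this step's barrier goes from 59.4 kcal/mol to 57.7 kcal/mol: by -1.7 kcal/mol. Its class, 102 steps computed alike, has a median of -2.1 kcal/mol for that change, with eight of ten from -3.4 kcal/mol to -1.1 kcal/mol: this step lies inside that span. The barrier at ωB97M-V/def2-TZVP of a next step computed alike is estimated by its barrier at M06-2X/def2-TZVP with the class's median added, give or take 1.3 kcal/mol: of the steps counted, eight of ten or more bear that out. For this step the sum of 59.4 kcal/mol and the median is 57.3 kcal/mol; the barrier at ωB97M-V/def2-TZVP is 57.7 kcal/mol, 0.4 kcal/mol away, within the allowance; without the median the distance is 1.7 kcal/mol. This step is one of the 102 steps counted.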